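On seeing `C[C@@H:3]1C[O:8][C:1](=O)[NH:4]1` fall apart into `C[C@@H]1CO1` and `N=C=O`, the forecaster thought of a single concerted event in which a five-membered ring gives a three-membered ring and a cumulene. The forecaster pictured the nitrogen lone pair pushing toward the carbonyl carbon as the ring oxygen departs, while that oxygen would displace nitrogen from the methyl-bearing carbon. Such a displacement was expected to be denied the backside approach, and the forecaster reasoned that the barrier should therefore be very high. The forecaster judged the step to be endothermic, so the transition state should be late. At that point the bond from the carbonyl carbon to the ring oxygen was expected to be largely broken, and the new bond of the epoxide should already be within reach because the small ring is being set up.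

What has to be known before any of this can be weighed? The drawn structures say this: C3-O8 forms, C3-N4 breaks and C1-O8 breaks. At the saddle point the reacting atoms form a ring of four atoms.

How close has the oxygen come to its new carbon? The optimised saddle point has C3-O8 at 2.02 Å at the transition state, against C3-O8 at 1.43 Å at the product end of the path. The blind forecast of 1.95 Å for C3-O8 at the transition state came out 0.07 Å too short, which counts as a hit.

How much has the oxygen let go of the carbonyl carbon? The bond starts with C1-O8 at 1.37 Å at the reactant end of the path, and the saddle point shows C1-O8 at 1.56 Å at the transition state. On this distance, the forecast of 2.05 Å for C1-O8 came out 0.49 Å too long.

And the third bond? The calculation puts C3-N4 at 1.45 Å at the reactant end of the path and C3-N4 at 2.51 Å at the transition state.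

Lengths alone do not say how much bonding remains. A second measure is needed: by bond order is meant the Wiberg bond order in the IAO basis, by charge the IAO charge, at B3LYP-D3(BJ)/def2-SVP. On that measure C3-N4 stands at 82% of its change in bond order at the transition state, whereas C3-O8 stands at 38% of its change in bond order. For the remaining bond, C1-O8 stands at 35% of its change in bond order. Which motion carries the system over the top? The saddle point has a single imaginary frequency of 617i cm-1, and C3-O8 makes up 62% of the stretching of the three forming and breaking bonds in the imaginary mode. Where on the path does the saddle point then stand? Averaged over the bonds, the three forming and breaking bonds have made 52% of their change in bond order on average at the transition state. As to the position, the blind forecast that the transition state would be late does not hold: the saddle point is central.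

How do the charges move while nitrogen departs? Computed are N4 with a charge of -0.38 e at the reactant end of the path and N4 with a charge of -0.65 e at the transition state. The carbon it leaves appears as C3 with a charge of 0.00 e at the reactant end of the path and C3 with a charge of 0.14 e at the transition state.

Only the energies remain, and they need a convention: what follows is electronic energy at M06-2X/def2-TZVP on geometries from B3LYP-D3(BJ)/def2-SVP in the gas phase wherever nothing else is named, with each barrier counted from the minimum at the reactant end of the path. What separates the two ends of the path? The answer is a reaction energy of 40.9 kcal/mol in electronic energy between the minima at the two ends of the path at M06-2X/def2-TZVP//B3LYP-D3(BJ)/def2-SVP in the gas phase. How high is the saddle point, and does the answer depend on the functional? One single-point check yields a 95.7 kcal/mol barrier in electronic energy above the minimum at the reactant end of the path at ωB97M-V/def2-TZVP//B3LYP-D3(BJ)/def2-SVP in the gas phase. The reference value is a 97.8 kcal/mol barrier in electronic energy above the minimum at the reactant end of the path at M06-2X/def2-TZVP//B3LYP-D3(BJ)/def2-SVP in the gas phase. The blind forecast of 65.0 kcal/mol for the barrier in electronic energy above the minimum at the reactant end of the path at M06-2X/def2-TZVP//B3LYP-D3(BJ)/def2-SVP in the gas phase came out 32.8 kcal/mol too low.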